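The reactant `C[C:2](=[C:1]=[C:4]=[CH2:3])[C:7]#[CH:6]` is an open chain. C2 bears a methyl group, the ethynyl arm C7-C6 with its terminal hydrogen, and the cumulated chain that runs through C1 and C4 to the methylene end C3. The two ends of the molecule, C3 and C6, both carry hydrogen and nothing else.

What must happen to reach `C[C:2]1=[C:7]=[CH:6][CH2:3][C:4]#[C:1]1`? C3-C6 forms, and this is the only new bond. C3-C4 drops to a single bond, as does C2-C1. C2-C7 rises to a double bond, and C1-C4 to a triple bond. The triple bond C6-C7 becomes a double bond in the drawing. C2, C7, C6, C3, C4 and C1 are then joined in a circle, so the product is a ring of six carbon atoms that holds a cumulated pair of double bonds and a triple bond.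

What does the saddle point look like? The reacting atoms form a ring of six atoms there. It was optimised, like the minima on both sides of it, at B3LYP-D3(BJ)/def2-SVP in the gas phase; the other levels are single points on these structures.

How high is the climb, and how does its height depend on the level named beside it? One convention comes before any figure: energies are given in electronic energy at B3LYP-D3(BJ)/def2-SVP in the gas phase, unless something else is named, and a barrier is counted from the minimum at the reactant end of the path.

What does the dispersion term do within the level of the geometries? In the calculation, at B3LYP-D3(BJ)/def2-SVP, in electronic energy, the D3(BJ) dispersion term lowers the barrier, counted from the minimum at the reactant end of the path, by 2.6 kcal/mol.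

What does the step to the next level do? Here, set against B3LYP-D3(BJ)/def2-SVP, M06-2X/def2-TZVP//B3LYP-D3(BJ)/def2-SVP raises the barrier, counted from the minimum at the reactant end of the path, by 3.1 kcal/mol, both in electronic energy in the gas phase.

And the remaining level? For this saddle point, set against B3LYP-D3(BJ)/def2-SVP, ωB97M-V/def2-TZVP//B3LYP-D3(BJ)/def2-SVP moves the barrier, counted from the minimum at the reactant end of the path, by 0.6 kcal/mol, which counts as about the same, both in electronic energy in the gas phase.

Which barriers stand behind these shifts? Computed for this ring closure, with the saddle point and the minima on both sides kept as optimised at B3LYP-D3(BJ)/def2-SVP, the barrier in electronic energy above the minimum at the reactant end of the path in the gas phase comes to 58.3 kcal/mol at B3LYP-D3(BJ)/def2-SVP, 60.9 kcal/mol at B3LYP/def2-SVP, 61.3 kcal/mol at M06-2X/def2-TZVP and 58.9 kcal/mol at ωB97M-V/def2-TZVP.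

Where does the ring lie relative to the open chain? The level of the geometries gives a 49.5 kcal/mol reaction energy in electronic energy between the minima at the two ends of the path at B3LYP-D3(BJ)/def2-SVP in the gas phase. Leaving the dispersion term out yields a 51.9 kcal/mol reaction energy in electronic energy between the minima at the two ends of the path at B3LYP/def2-SVP//B3LYP-D3(BJ)/def2-SVP in the gas phase. Next comes a 54.3 kcal/mol reaction energy in electronic energy between the minima at the two ends of the path at M06-2X/def2-TZVP//B3LYP-D3(BJ)/def2-SVP in the gas phase. The series closes with a 49.9 kcal/mol reaction energy in electronic energy between the minima at the two ends of the path at ωB97M-V/def2-TZVP//B3LYP-D3(BJ)/def2-SVP in the gas phase.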